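What sits on and next to the reacting atoms in `N#C[C:8]1=[C:3](c2cccc(F)c2)[C@@H:4]2O[C@H:6]1[CH:5]=[CH:2]2>>N#C[C:8]#[C:3]c1cccc(F)c1.o1[cH:4][cH:2][cH:5][cH:6]1`? On the left stands the bicyclic reactant. C8 bears the cyano group, and C3 bears a phenyl ring with its fluorine meta to the point of attachment. C8 and C3 are joined by a double bond. C4 and C6 are the two bridgeheads: each carries one hydrogen, and each is bonded to the bridging oxygen. C2 and C5 each carry one hydrogen and no other group, and they share the second double bond of the bicycle. C2 is bonded to C4, and C5 to C6. One double bond therefore bears the cyano group and the fluorophenyl group, while the other bears hydrogens alone.

The step drawn here, read from left to right, is a retro-Diels-Alder loss of an alkyne from a 7-oxanorbornadiene to a furan.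

Which bonds are lost? Two bonds break: C4-C3 and C6-C8. Each of them links a bridgehead to a carbon that carries a substituent. C4-C3 runs to the carbon with the fluorophenyl group, and C6-C8 runs to the carbon with the cyano group. No atoms that were apart in the reactant become bonded in this step.

Which of the remaining bonds change? C8-C3 rises to a triple bond. C2-C5 drops to a single bond. C4-C2 rises to a double bond, and C5-C6 rises to a double bond. The bonds from the bridging oxygen to C4 and C6 stay in place.

What comes away on each side? One product is the alkyne `N#C[C:8]#[C:3]c1cccc(F)c1`, in which C8 still holds the cyano group and C3 still holds the fluorophenyl group. The other is furan, `[cH:5]1[cH:2][cH:4]o[cH:6]1`, a five-membered ring with one oxygen in it and a hydrogen on each of its four carbons. The oxygen that formed the bridge is now the ring oxygen, flanked by C4 and C6. C2 and C5 are the two ring carbons that have no bond to oxygen. The furan carries no substituent, and both the cyano group and the fluorine leave with the alkyne.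

How far a bond has come means the share that it has made of its change in Wiberg bond order between the path's two ends; energies are electronic, at B3LYP-D3(BJ)/def2-SVP, in the gas phase, counted from the minimum at the reactant end of the path. 32.9 kcal/mol is the barrier, +8.4 kcal/mol the reaction energy. At the saddle point C4-C3 measures 2.06 Å (bond order 0.44) and C6-C8 measures 2.27 Å (bond order 0.31).

60%: so far, on the mean, the two breaking bonds have come at the saddle point; over 181 steps of the class, computed alike, the median is 60%, and the middle eight tenths run from 59% to 63%: this step lies at that median. These steps split at their median reaction energy, +11.1 kcal/mol: the less uphill half has its saddle points at a median of 60%, the other half at 61%: within a point of each other: in this class the two halves do not part; this step is of the less uphill half. Taken class by class, 116 classes computed alike: the classes' saddle points lie at a median of 27% in the third with the most downhill median reaction energies (-107.7 kcal/mol to -31.9 kcal/mol), 40% in the middle third, 51% in the third at the uphill end (-6.0 kcal/mol to +37.8 kcal/mol); this step's class, at +11.1 kcal/mol, belongs to the last third; for related steps textbooks know this direction, the more downhill the earlier the saddle point, as the Hammond postulate. Eight of ten or more of the steps of this step's class keep within 3 points of its median; allow for as much on a next step of the class.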